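`O=[C:7]=[C:6](Br)Br.[CH:2]#[CH:9]`

Two bromine atoms sit on C6 of the ketene `O=[C:7]=[C:6](Br)Br`, and two methoxymethyl groups sit on C6 of the ketene `COC[C:6](COC)=[C:7]=O`. C6 is joined by a double bond to C7, the carbonyl carbon, which bears the oxygen and no substituent. The partner in both reactions is acetylene, `[CH:2]#[CH:9]`, whose carbons are C2 and C9. As drawn, the reactions are `O=[C:7]=[C:6](Br)Br.[CH:2]#[CH:9]>>O=[C:7]1[C:6](Br)(Br)[CH:9]=[CH:2]1` for the bromo member and `COC[C:6](COC)=[C:7]=O.[CH:2]#[CH:9]>>COC[C:6]1(COC)[C:7](=O)[CH:2]=[CH:9]1` for the methoxymethyl member. Two bonds form in each, C6-C9 and C7-C2, while C6-C7 drops to a single bond and C2-C9 drops to a double bond. The product of each reaction holds a four-membered ring. The varied groups thus stand on an atom that gains a bond, and C7, the atom that gains the other new bond, lies next to them.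

The forecaster reasoned that acetylene would supply electrons to an empty orbital on C7 and that the barrier would depend mostly on how electrophilic the ketene would be. Two bromine atoms on C6 were expected to pull electron density out of the ketene and to make C7 a better acceptor. Bromine was also expected to add little hindrance at C6. The two methoxymethyl groups should act at C6 as plain alkyl groups, pushing electron density into the ketene and making it less electrophilic. Their size should also hinder the approach of C9 to C6. The forecaster concluded that the bromo member would have the lower barrier, and it judged how wide the gap would be.

Unless something else is named, an energy here is an electronic energy at ωB97M-V/def2-TZVP on geometries from B3LYP-D3(BJ)/def2-SVP in the gas phase, and a barrier is counted from the separated molecules. The blind forecast that the bromo member would have the lower barrier holds: the barrier in electronic energy above the separated molecules at ωB97M-V/def2-TZVP//B3LYP-D3(BJ)/def2-SVP in the gas phase for the methoxymethyl member, 35.2 kcal/mol, is higher than that for the bromo member, 25.6 kcal/mol. Between the two members, the barrier in electronic energy above the separated molecules at ωB97M-V/def2-TZVP//B3LYP-D3(BJ)/def2-SVP in the gas phase of the bromo member lies 9.6 kcal/mol below that of the methoxymethyl member. On the size of that gap, the blind forecast of 4.0 kcal/mol for the gap by which the bromo member would lie below the other, both barriers taken in electronic energy above the separated molecules at ωB97M-V/def2-TZVP//B3LYP-D3(BJ)/def2-SVP in the gas phase, came out 5.6 kcal/mol too small.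

Now to the saddle points of the two members. Charges are IAO charges and bond orders are Wiberg bond orders in the IAO basis, at B3LYP-D3(BJ)/def2-SVP. The varied groups stand on C6. The bond to ask about next is the one that C6 gains, C6-C9. C6-C9 at the transition state of the methoxymethyl member, 2.63 Å, is shorter than that bond at the transition state of the bromo member, 2.82 Å. The other new bond joins C7 to C2. C7-C2 at the transition state of the bromo member, 1.74 Å, is longer than that bond at the transition state of the methoxymethyl member, 1.65 Å. Each member then has its own division between these two bonds. At the transition state of the methoxymethyl member, C7-C2 is further along than C6-C9, and at the transition state of the bromo member, C7-C2 is further along than C6-C9. As for the place of each saddle point on its path, the transition state of the methoxymethyl member is central, and the transition state of the bromo member is early. The atom that bears the varied groups also carries a charge. The charge on C6 at the transition state of the methoxymethyl member, -0.13 e, is more positive than that at the transition state of the bromo member, -0.30 e. Among the other reacting carbons, the two members are about the same in the charge on C7, the charge on C2 and the charge on C9, all at the transition state. The step ends in the ring product. The reaction energy in electronic energy between the separate, relaxed molecules of the two sides at ωB97M-V/def2-TZVP//B3LYP-D3(BJ)/def2-SVP in the gas phase for the bromo member, -51.4 kcal/mol, is lower than that for the methoxymethyl member, -40.9 kcal/mol.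

Does the barrier go along with the C7-C2 distance at the transition state?

In this pair the lower barrier in electronic energy above the separated molecules at ωB97M-V/def2-TZVP//B3LYP-D3(BJ)/def2-SVP in the gas phase goes with the longer C7-C2 distance at the transition state.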